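`C[N:3]([CH2:1][CH:6]=[CH2:9])[C:5](c1cccnc1)=[CH2:7]`

Six atoms carry every change in this step: N3, C1, C6, C9, C7 and C5. In the reactant `C[N:3]([CH2:1][CH:6]=[CH2:9])[C:5](c1cccnc1)=[CH2:7]` they make an open chain. N3 holds the allyl carbon C1, C1 is joined to C6, and C6 is doubly bonded to the terminal methylene C9. On the other side N3 is attached to C5, which bears the pyridyl ring and is doubly bonded to the methylene C7.

What must happen to reach `C/[N:3]=[C:5](/c1cccnc1)[CH2:7][CH2:9][CH:6]=[CH2:1]`? The bond C7-C9 forms and the bond N3-C1 breaks. C5-N3 rises to a double bond, as does C1-C6. C7-C5 drops to a single bond, and so does C6-C9. The methyl group on N3 and the pyridyl ring on C5 stay where they are.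

What shape does the chain take on the way? At the saddle point the reacting atoms form a ring of six atoms in a chair. That saddle point and the minima on both sides of it were optimised at B3LYP-D3(BJ)/def2-SVP in the gas phase. Every other level enters as a single point on those geometries.

How high is the barrier, and how does the number differ from one level to another? A convention comes before any answer: unless something else is named, an energy here is an electronic energy at B3LYP-D3(BJ)/def2-SVP in the gas phase, and a barrier is counted from the reactant at its lowest located minimum.

At the level of the geometry itself, the climb from the reactant to the chair is a barrier in electronic energy above the reactant at its lowest located minimum at B3LYP-D3(BJ)/def2-SVP in the gas phase that comes to 32.8 kcal/mol.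

What do the other levels give for the same saddle point? The calculation finds a barrier in electronic energy above the reactant at its lowest located minimum at B3LYP/def2-SVP//B3LYP-D3(BJ)/def2-SVP in the gas phase that comes to 35.8 kcal/mol. Next in the series stands a barrier in electronic energy above the reactant at its lowest located minimum at M06-2X/6-311+G(d,p)//B3LYP-D3(BJ)/def2-SVP in the gas phase that comes to 35.6 kcal/mol. Beside it stands a barrier in electronic energy above the reactant at its lowest located minimum at M06-2X/def2-TZVP//B3LYP-D3(BJ)/def2-SVP in the gas phase that comes to 36.2 kcal/mol. Then there is a barrier in electronic energy above the reactant at its lowest located minimum at PBE0-D3(BJ)/def2-TZVP//B3LYP-D3(BJ)/def2-SVP in the gas phase that comes to 33.3 kcal/mol. The series closes with a barrier in electronic energy above the reactant at its lowest located minimum at ωB97M-V/def2-TZVP//B3LYP-D3(BJ)/def2-SVP in the gas phase that comes to 37.2 kcal/mol.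

Where does the product lie against the reactant? For the geometry's own level the answer is a reaction energy in electronic energy between the separate, relaxed molecules of the two sides at B3LYP-D3(BJ)/def2-SVP in the gas phase that comes to -6.5 kcal/mol. The single points yield a reaction energy in electronic energy between the separate, relaxed molecules of the two sides at B3LYP/def2-SVP//B3LYP-D3(BJ)/def2-SVP in the gas phase that comes to -6.9 kcal/mol, then a reaction energy in electronic energy between the separate, relaxed molecules of the two sides at M06-2X/6-311+G(d,p)//B3LYP-D3(BJ)/def2-SVP in the gas phase that comes to -5.8 kcal/mol. After these come a reaction energy in electronic energy between the separate, relaxed molecules of the two sides at M06-2X/def2-TZVP//B3LYP-D3(BJ)/def2-SVP in the gas phase that comes to -5.6 kcal/mol and a reaction energy in electronic energy between the separate, relaxed molecules of the two sides at PBE0-D3(BJ)/def2-TZVP//B3LYP-D3(BJ)/def2-SVP in the gas phase that comes to -6.9 kcal/mol. The remaining value is a reaction energy in electronic energy between the separate, relaxed molecules of the two sides at ωB97M-V/def2-TZVP//B3LYP-D3(BJ)/def2-SVP in the gas phase that comes to -6.8 kcal/mol.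

How does each barrier stand against that of the geometry's own level? The levels are taken in the same order. Going from B3LYP-D3(BJ)/def2-SVP to B3LYP/def2-SVP//B3LYP-D3(BJ)/def2-SVP, in electronic energy in the gas phase, raises the barrier, counted from the reactant at its lowest located minimum, by 3.1 kcal/mol. Going from B3LYP-D3(BJ)/def2-SVP to M06-2X/6-311+G(d,p)//B3LYP-D3(BJ)/def2-SVP, in electronic energy in the gas phase, raises the barrier, counted from the reactant at its lowest located minimum, by 2.8 kcal/mol. Going from B3LYP-D3(BJ)/def2-SVP to M06-2X/def2-TZVP//B3LYP-D3(BJ)/def2-SVP, in electronic energy in the gas phase, raises the barrier, counted from the reactant at its lowest located minimum, by 3.5 kcal/mol. Going from B3LYP-D3(BJ)/def2-SVP to PBE0-D3(BJ)/def2-TZVP//B3LYP-D3(BJ)/def2-SVP, in electronic energy in the gas phase, moves the barrier, counted from the reactant at its lowest located minimum, by 0.5 kcal/mol, which counts as about the same. Going from B3LYP-D3(BJ)/def2-SVP to ωB97M-V/def2-TZVP//B3LYP-D3(BJ)/def2-SVP, in electronic energy in the gas phase, raises the barrier, counted from the reactant at its lowest located minimum, by 4.4 kcal/mol.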